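A: Take the bonds by their labels in this reaction: `C1(N([C:4](=O)/[CH:9]=[CH:2]/c2cc(OC)c(c(c2)OC)OC)CCC=C1C#CC1CC1)=O.COC(C[S-:5])=O>>C1N(/[C:4](=[CH:9]\[C@@H:2](c2cc(c(c(OC)c2)OC)OC)[S:5]CC(=O)OC)[O-])C(C(C#CC2CC2)=CC1)=O`.

B: Which has to be made, and which broken?

A: C2-S5 forms. Nothing is broken outright: C2-C9 becomes single, as does the bond from C4 to its oxygen, and C9-C4 turns into a double bond.

B: What is attached to those atoms?

A: C2 carries a hydrogen and the trimethoxyphenyl ring, and C9 carries a hydrogen. C4 is a carbonyl carbon bonded to a ring nitrogen. That nitrogen belongs to a six-membered ring, which bears a second carbonyl group and a cyclopropylethynyl group. S5 is drawn as the anion, on a methylene group next to the methyl ester. In the product the oxygen on C4 is drawn as the anion.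

B: And the class of the step?

A: The reaction is a conjugate addition of a thiolate to an unsaturated carbonyl compound.

B: How long is C2-S5 at the saddle?

A: The optimised saddle point shows C2-S5 of length 2.45 Å at the transition state. For comparison, the calculation finds C2-S5 of length 1.89 Å at the end of the path. For what comes next, the charges and the Wiberg bond orders were taken from GFN2-xTB.

B: How far has each bond changed at the transition state?

A: The transition state shows a bond order of 0.35 for C2-S5 at the transition state, together with a bond order of 1.46 for C2-C9. Beside these stands a bond order of 1.26 for C9-C4.

B: Which partner gives electrons?

A: The thioglycolate thiolate has given up electron density at the saddle point, and the substrate has taken up electron density at the transition state.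

B: How high is the step?

A: The energies and geometries come from OrbMol v2 (a neural network potential). The potential imitates ωB97M-V with def2-TZVPD. Geometries and energies both carry a correction from a small network taught on similar steps at the potential's target DFT level. For the energies here, barriers count from the complex of the two partners, as gas-phase electronic energy. The calculation puts the step at a barrier that comes to 12.4 kcal/mol. Just one starting arrangement and conformer of the partners was followed.

B: And where does the step finish?

A: Its computed balance is a 5.4 kcal/mol reaction energy, from start to end of the path. The saddle point lies below the separated partners.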